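`FC(F)(F)[C:8]1=[C:6](c2ccccn2)[C:7](=[O:3])[C:1](=[O:5])[O:9]1`

A trifluoromethyl group sits on C8 of the reactant and a pyridine ring, joined through the carbon next to its nitrogen, sits on C6; these two carbons are the ends of the ring double bond. The step as drawn is `FC(F)(F)[C:8]1=[C:6](c2ccccn2)[C:7](=[O:3])[C:1](=[O:5])[O:9]1>>[O+:5]#[C-:1].FC(F)(F)[C:8](=[O:9])[C:6](c1ccccn1)=[C:7]=[O:3]`. As drawn, from left to right, this step is a loss of carbon monoxide from a furan-2,3-dione to an alpha-oxoketene. The ring of the reactant, `FC(F)(F)[C:8]1=[C:6](c2ccccn2)[C:7](=[O:3])[C:1](=[O:5])[O:9]1`, has five atoms, running O9, C1, C7, C6, C8 and back to O9. C1 and C7 are neighbouring carbonyl carbons: C1 carries O5 and is bonded to the ring oxygen O9, while C7 carries O3 and is bonded to C6. Neither of these two carbons bears a substituent outside the ring beyond its oxygen. Two bonds break, O9-C1 and C1-C7, and both belong to C1. With these two bonds gone the ring is open, and C1 departs with O5 as the molecule `[C-:1]#[O+:5]`. There C1-O5 is drawn as a triple bond, with a formal negative charge on C1 and a formal positive charge on O5. In the larger fragment, `[O:3]=[C:7]=[C:6]([C:8](=[O:9])C(F)(F)F)c1ccccn1`, O9-C8 rises to a double bond, and O9 is now a ketone oxygen on C8, which still bears the trifluoromethyl group. C6-C8 drops to a single bond. C7-C6 rises to a double bond, and C7 now has two neighbours, C6 and O3, with a double bond drawn to each. C6 bears the pyridine ring, C8 and C7.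
Barriers from the reactant at its lowest located minimum, in electronic energy, in the gas phase, on geometries optimised at B3LYP-D3(BJ)/def2-SVP. -0.7 kcal/mol: by so much this step's barrier moves from M06-2X/def2-TZVP, 28.5 kcal/mol, to ωB97M-V/def2-TZVP, 27.8 kcal/mol. In its class, 219 steps computed alike, the same change comes to -1.0 kcal/mol in the median and to between -1.5 kcal/mol and -0.4 kcal/mol in eight of ten: this step lies inside that span. For a next step of this class computed alike: add the class's median to the barrier at M06-2X/def2-TZVP and allow for 0.6 kcal/mol: so near the sum came to the barrier at ωB97M-V/def2-TZVP in eight of ten or more of these steps. For this step too the sum came within the allowance: 27.5 kcal/mol, 0.3 kcal/mol from its barrier at ωB97M-V/def2-TZVP.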